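What exactly is meant by "the barrier" of the step `c1(c(CO)ccc(c1)N[C@@H]1CC[N:4](C1)C(C)C)[N+]([O-])=O.[CH3:9][Br:1]>>CC(C)[N@+:4]1([CH3:9])CC[C@@H](Nc2ccc(CO)c([N+](=O)[O-])c2)C1.[Br-:1]`?

Look at the bonds: N4-C9 forms and C9-Br1 breaks. N4 is the ring nitrogen that bears the isopropyl group, and C9 is the carbon of the bromomethane. In the product N4 has four carbon neighbours and a formal positive charge, and Br1 stands alone as bromide.

What happens here is a displacement of halide from an alkyl halide by a tertiary amine.

One saddle point lies between these two sides, but several numbers can be quoted for it. Which kind of energy is meant? From which zero is it counted? How far apart do the answers lie?

Let us take one convention to begin with: counting starts at the separated molecules, with gas-phase electronic energy, unless said otherwise. Energies and coordinates rest on OrbMol v2 (a neural network potential).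

Now the bare electronic energy: the saddle point carries a barrier that comes to 21.7 kcal/mol in electronic energy above the separated molecules. The path started from one initial conformer.

Free energy is the next kind to look at, and its low modes need a word. Treating them after Grimme means giving each vibration an entropy between that of a harmonic oscillator and that of a free rotor, the softer the vibration the closer to the rotor, while zero-point energy and enthalpy stay harmonic.

Free energy (low modes after Grimme, at 298 K and 1 atm) instead of electronic energy raises the barrier from the separated molecules by 14.2 kcal/mol. The same saddle point then carries a barrier that comes to 35.9 kcal/mol in free energy above the isolated molecules.

Now turn to the zero. Two partners offer two zeros here, and a quoted barrier has to name which one it uses. Back in electronic energy, the step shows a barrier that comes to 29.3 kcal/mol in electronic energy above the two partners' complex. The electronic barrier is 7.6 kcal/mol higher from the partners' complex than from the separated molecules. In free energy the same step shows a barrier that comes to 31.8 kcal/mol in free energy above the complex of both partners. The potential aims to copy ωB97M-V with def2-TZVPD.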